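Look at what the forecaster had on the desk: the structures, the bonds that change, the level and the medium. It had no number from the calculation, and neither do you yet. Here is the reaction as drawn: `C=[C:9](C[O:1][C:2](=O)O)[O:3]O>>C=[C:9]1C[O:1]1.O=[C:2](O)[O:3]O`. Read the left side with me. C9 carries a double bond to a methylene end, the hydroperoxide oxygen O3, and a carbon linked to O1. O1 in turn joins that carbon to C2, the carbonate carbon. Now the right side: `C=[C:9]1C[O:1]1` holds a three-membered ring of C9, O1 and that carbon, and `O=[C:2](O)[O:3]O` carries C2 and O3. Which bonds must change? C2-O3 and C9-O1 form, while C2-O1 and C9-O3 break. At the transition state the reacting atoms C2, O1, C9 and O3 form a ring of four atoms.

What would you make of that? The forecaster pictured one exchange of oxygen partners around those four atoms. It reasoned that O1 would have to attack C9 from the side that O3 leaves, and that O3 would have to do the same at C2. The forecaster judged that arrangement poorly suited to orbital overlap. The forecaster thought a three-membered ether with an exocyclic double bond would add to the cost. In the forecaster's view the carbonate carbon would be a good electrophile and O1 a reasonable leaving group, but the forecaster expected the awkward arrangement and the new ring to outweigh that help. The forecaster expected the step to be roughly thermoneutral to mildly uphill, and it reasoned that the transition state should be central. It expected the bond forming to C2 and the bond breaking at C9 to be stretched about equally, with the breaking bond the longer one.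

Now to the calculation, with the ground rules at the start: energies are given in electronic energy at ωB97M-V/def2-TZVP//B3LYP-D3(BJ)/def2-SVP in the gas phase, unless something else is named, and a barrier is counted from the minimum at the reactant end of the path. Begin with the overall step, which comes to a reaction energy of 27.3 kcal/mol in electronic energy between the minima at the two ends of the path at ωB97M-V/def2-TZVP//B3LYP-D3(BJ)/def2-SVP in the gas phase. At this level, and between those minima, the step is further uphill than the forecaster expected. And how high is the climb to the saddle point? The calculation gives a barrier of 91.7 kcal/mol in electronic energy above the minimum at the reactant end of the path at ωB97M-V/def2-TZVP//B3LYP-D3(BJ)/def2-SVP in the gas phase. The blind forecast of 43.0 kcal/mol for the barrier in electronic energy above the minimum at the reactant end of the path at ωB97M-V/def2-TZVP//B3LYP-D3(BJ)/def2-SVP in the gas phase was 48.7 kcal/mol too low.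

What does the route look like? The path runs in one stage, through a saddle point with a single imaginary frequency of 532i cm-1. Take the bond that forms at C2. The path closes on a C2-O3 distance of 1.34 Å at the product end of the path, and the optimised saddle point has a C2-O3 distance of 1.48 Å at the transition state. The forecast of 1.85 Å for C2-O3 was 0.37 Å too long. Go next to the bond that breaks at C9, which starts from a C9-O3 distance of 1.38 Å at the reactant end of the path. The same structure shows a C9-O3 distance of 2.37 Å at the transition state. The forecast of 1.95 Å for C9-O3 was 0.42 Å too short. The remaining pair of the ring stands at a C2-O1 distance of 1.67 Å and a C9-O1 distance of 2.02 Å. Which bonds carry the motion across the saddle? C2-O1 makes up 39% of the stretching of the four forming and breaking bonds in the imaginary mode, and C9-O1 makes up 34% of the stretching of the four forming and breaking bonds in the imaginary mode.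

One more convention, for the bonds themselves: the bond orders are of Wiberg's kind, in the IAO basis and the charges are IAO charges, at B3LYP-D3(BJ)/def2-SVP. Set the two breaking bonds side by side: the bond order of C2-O1 at the transition state, 0.54, is larger than that of C9-O3, 0.14. For the two forming bonds, the bond order of C9-O1 at the transition state, 0.36, is smaller than that of C2-O3, 0.79. How far has each come? C9-O3 stands at 86% of its change in bond order at the transition state, and C2-O3 stands at 74% of its change in bond order. C2-O1 stands at 49% of its change in bond order, while C9-O1 stands at 33% of its change in bond order. The four forming and breaking bonds have made 60% of their change in bond order on average. The blind forecast that the transition state would be central does not hold: this is a late transition state.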